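In `[CH2:1](C(=O)N/C(=N/[H])N)[n:8]1c(-c2ccc(cc2)OCc2ccccc2)c[cH:4][c:7]1-[c:5]1[cH:2]sc2cccc[c:6]21`, molecule A, a pyrrole ring is joined by the single bond C7-C5 to the thiophene half of a benzothiophene. The pyrrole nitrogen N8 holds an acylguanidine side chain, and the other carbon beside N8 holds a phenyl ring with a benzyloxy group at its para position. In `c1ccc2[c:14]([c:12](-[n:15]3[cH:13]cc[c:19]3[CH2:10]N3CCN(c4c(cccc4)OC)CC3)[cH:11]cc2)[cH:18]1`, molecule B, a pyrrole ring is joined by the single bond N15-C12 to a naphthalene, at a carbon next to a ring fusion. C19 of the pyrrole holds a side chain that runs to a piperazine, whose far nitrogen carries an ortho-methoxyphenyl group. The step, each time, is a rotation about the bond that joins two aromatic rings, through the plane. The drawings share a pattern at the moving part: each axis has a pyrrole at one end and a fused bicyclic aromatic at the other, and a side chain starts on a pyrrole atom at or beside the axis. They part in three ways: the axis of molecule A runs from carbon to carbon and that of molecule B from nitrogen to carbon; the side chain stands on nitrogen in molecule A and on carbon in molecule B; the fused partner contains sulfur in molecule A and carbon alone in molecule B. Both geometries and energies were computed with OrbMol v2, a neural network potential. Of the four atoms beside the axis of molecule A, C6 belongs to a fused ring, C2 bears a hydrogen, N8 bears a methylene carbon and C4 bears a hydrogen. At the saddle point N8 of molecule A faces C2 and C4 faces C6, and at the saddle point, where N8 of molecule A meets C2, H1···H2 is down to 1.95 Å. The twist of one ring against the other of molecule A reads 3° in the transition state, against about 45° in the first minimum and about 55° in the second minimum, and a turn about C1-N8 of molecule A comes with the motion. The potential imitates ωB97M-V in def2-TZVPD. Next to the axis of molecule B, C14 belongs to a fused ring, C11 bears a hydrogen, C19 bears a methylene carbon and C13 bears a hydrogen. Going through the plane brings C19 of molecule B past C11 and C13 past C14, and where C19 of molecule B passes C11, H10···H11 closes to 1.82 Å at the transition state. Where C13 of molecule B passes C14, H13···H18 closes to 1.66 Å at the transition state. The angle between the two ring planes of molecule B moves from about 75° through 9° in the transition state to about 85°, and the torsion C19-N15-C12-C14 of molecule B is 168° at the saddle point. Each molecule has a single computed saddle point here, and more may exist. N15-C12 of molecule B reads 1.44 Å at the saddle, against 1.43 Å in the first minimum and 1.43 Å in the second minimum, and the angle C13-N15-C12 of molecule B goes from 126° in the first minimum to 126° at the saddle point and to 125° in the second minimum. The scale is gas-phase electronic energy, from the starting minimum. The two passages cost a 7.0 kcal/mol barrier for molecule A and a 22.3 kcal/mol barrier for molecule B. A single starting conformer stands behind each barrier. The end of molecule A lies 1.5 kcal/mol above the start. From molecule A to molecule B the barrier goes up by 15.3 kcal/mol. The step of molecule B ends 1.7 kcal/mol above its start, leaving 20.6 kcal/mol for the reverse step of molecule B. The molecules differ in more than the groups beside the axis.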